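`Fc1ccc([C:8]#[N+:4][O-:5])cc1.C/[CH:7]=[CH:3]/Cl`

What does exchanging the group on C3 do to the barrier and to the transition state when `[O-:5][N+:4]#[C:8]c1ccc(F)cc1` adds across a carbon-carbon double bond?

The one change is that group: the chloro member has a chlorine atom on C3, in `C/[CH:7]=[CH:3]/Cl`, and the methyl member has a methyl group there, in `C/[CH:7]=[CH:3]/C`. Everything else is common to both reactions: the same `[O-:5][N+:4]#[C:8]c1ccc(F)cc1`, with its fluorophenyl ring on C8, and the same methyl group on C7. C3 is itself a reacting atom. Two bonds form in the step, C8-C7 and O5-C3, and O5-C3 ends on the very carbon that carries the varied group, while C7 stands next to it. C7-C3 drops to a single bond and C8-N4 drops to a double bond. In the products, `C[C@@H:7]1[C:8](c2ccc(F)cc2)=[N:4][O:5][C@H:3]1Cl` and `C[C@@H:3]1[O:5][N:4]=[C:8](c2ccc(F)cc2)[C@H:7]1C`, the atoms C7, C8, N4, O5 and C3 make up a ring of five atoms, and the varied group stays on C3.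

Four things are open. How high is the barrier in each member? How long are the two forming bonds at each transition state? What charge sits on C3 there? Where does each step end?

The barrier comes at the head of the answer. The level is ωB97M-V/def2-TZVP//B3LYP-D3(BJ)/def2-SVP in the gas phase and the energies are given in electronic energy, unless something else is named; a barrier is counted from the separated molecules. From the methyl member to the chloro member the barrier in electronic energy above the separated molecules at ωB97M-V/def2-TZVP//B3LYP-D3(BJ)/def2-SVP in the gas phase goes up by 1.1 kcal/mol, from 14.7 kcal/mol to 15.8 kcal/mol.

Now the transition states, one bond at a time. The bond orders are of Wiberg's kind, in the IAO basis and the charges are IAO charges, at B3LYP-D3(BJ)/def2-SVP. Start at C3, the atom with the varied group, and at the bond that forms there, O5-C3. The two members are about the same in the O5-C3 distance, the charge on C8, the charge on O5 and the charge on C7, all at the transition state. The neighbouring atom C7 is the next place to look, at the other new bond. C8-C7 at the transition state of the methyl member, 2.23 Å, is longer than that bond at the transition state of the chloro member, 2.18 Å. Back on C3, what charge does the atom carry with each group attached? The charge on C3 at the transition state of the chloro member, -0.13 e, is more negative than that at the transition state of the methyl member, -0.08 e. How far along the path do the two saddle points stand? The transition state is early in both members.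

The step ends in the products drawn above, with the ring closed and C3 bearing its group. The reaction energy in electronic energy between the separate, relaxed molecules of the two sides at ωB97M-V/def2-TZVP//B3LYP-D3(BJ)/def2-SVP in the gas phase for the chloro member, -52.5 kcal/mol, is lower than that for the methyl member, -51.1 kcal/mol. One further pair of barriers stands beside the first: the barrier in electronic energy above the separated molecules at B3LYP-D3(BJ)/def2-SVP in the gas phase for the methyl member, 9.9 kcal/mol, and that for the chloro member, 10.9 kcal/mol, are about the same.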